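The nitrile sulfide `CC(=O)c1cccc([C:6]#[N+:7][S-:4])c1` presents two reacting ends. C6 is bonded to an aryl ring, and that ring carries an acetyl group in the meta position relative to C6. C6 is drawn with a triple bond to N7, which bears the formal positive charge. S4 stands at the other end, joined to N7 and bearing the formal negative charge. The alkene `[CH2:9]=[CH:3]C` is propene: C3 carries the methyl group and C9 is a methylene end.

Two pairings of these ends are open, and each one closes a five-membered ring. In the path named substituted carbon at sulfur, C6-C9 and S4-C3 form, giving `CC(=O)c1cccc(C2=NS[C@H](C)C2)c1`; the whole change is `CC(=O)c1cccc([C:6]#[N+:7][S-:4])c1.C[CH:3]=[CH2:9]>>CC(=O)c1cccc([C:6]2=[N:7][S:4][C@H:3](C)[CH2:9]2)c1`. In the path named substituted carbon at carbon, C6-C3 and S4-C9 form, giving `CC(=O)c1cccc(C2=NSC[C@H]2C)c1`; here the change is `CC(=O)c1cccc([C:6]#[N+:7][S-:4])c1.C[CH:3]=[CH2:9]>>CC(=O)c1cccc([C:6]2=[N:7][S:4][CH2:9][C@H:3]2C)c1`. On either path C3-C9 drops to a single bond, and C6-N7 ends as the double bond of the ring.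

The forecaster reasoned that the occupied pi orbital of propene should matter most, and it pictured that orbital with its larger lobe on C9. It reasoned that the empty orbital of the nitrile sulfide should be concentrated at C6. The forecaster thought that matching the large lobes should pair C9 with C6 and leave C3 to close onto S4. The forecaster argued that a bond from C6 to C3 would force the methyl group toward the aryl ring, and it thought that the sulfur end would accept a substituted carbon more easily. The forecaster expected that the substituted carbon at sulfur path would have the lower barrier. The forecaster judged that each effect would be slight for a methyl group, and it reasoned that the gap between the paths would be correspondingly small.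

What follows is electronic energy at ωB97M-V/def2-TZVP on geometries from B3LYP-D3(BJ)/def2-SVP in the gas phase wherever nothing else is named, with each barrier counted from the separated molecules. The blind forecast that the substituted carbon at sulfur path would have the lower barrier holds: the barrier in electronic energy above the separated molecules at ωB97M-V/def2-TZVP//B3LYP-D3(BJ)/def2-SVP in the gas phase on the substituted carbon at carbon path, 10.2 kcal/mol, is higher than that on the substituted carbon at sulfur path, 9.1 kcal/mol. On the size of the separation, the blind forecast of 2.0 kcal/mol for the gap by which the substituted carbon at sulfur path would lie below the other, both barriers taken in electronic energy above the separated molecules at ωB97M-V/def2-TZVP//B3LYP-D3(BJ)/def2-SVP in the gas phase, came out 0.9 kcal/mol too large, which counts as a hit.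

By bond order is meant the Wiberg bond order in the IAO basis, by charge the IAO charge, at B3LYP-D3(BJ)/def2-SVP. At the saddle points, the two forming bonds of each path can be followed through their bond orders. Here C6-C9 has made 28% of its change in bond order at the transition state of the substituted carbon at sulfur path, and S4-C3 has made 24% of its change in bond order. For the opposite pairing, C6-C3 has made 28% of its change in bond order at the transition state of the substituted carbon at carbon path, and S4-C9 has made 27% of its change in bond order. The transition state is early in both paths.

For the fork as a whole, the substituted carbon at sulfur path is favoured over the substituted carbon at carbon path, of the paths computed; in numbers, the barrier in electronic energy above the separated molecules at ωB97M-V/def2-TZVP//B3LYP-D3(BJ)/def2-SVP in the gas phase of the substituted carbon at sulfur path lies 1.1 kcal/mol below that of the substituted carbon at carbon path.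

The two saddle points can then be compared atom by atom. At the carbon end of the nitrile sulfide, the charge on C6 at the transition state of the substituted carbon at carbon path, 0.09 e, and that at the transition state of the substituted carbon at sulfur path, 0.11 e, are about the same. The sulfur end comes next: the charge on S4 at the transition state of the substituted carbon at sulfur path, 0.01 e, is more negative than that at the transition state of the substituted carbon at carbon path, 0.05 e. The alkene carbons carry -0.32 e on C9 at the transition state of the substituted carbon at sulfur path and -0.10 e on C3. Across the fork they carry -0.15 e on C3 at the transition state of the substituted carbon at carbon path and -0.28 e on C9.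

The two ring products stand next: the reaction energy in electronic energy between the separate, relaxed molecules of the two sides at ωB97M-V/def2-TZVP//B3LYP-D3(BJ)/def2-SVP in the gas phase on the substituted carbon at carbon path, -53.3 kcal/mol, and that on the substituted carbon at sulfur path, -54.0 kcal/mol, are about the same. A second pair of barriers completes the comparison: the barrier in electronic energy above the separated molecules at B3LYP-D3(BJ)/def2-SVP in the gas phase on the substituted carbon at carbon path, 5.9 kcal/mol, is higher than that on the substituted carbon at sulfur path, 4.5 kcal/mol.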